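`C/[CH:2]=[CH:6]\C.[H]/N=[C:5](\C)[OH:1]`

At the saddle point the reacting atoms O1, C2, C6 and C5 form a ring of four atoms, and every bond that changes lies in it. The step brings two molecules into one: the alkene `C/[CH:2]=[CH:6]\C` and the hydroxy imine `[H]/N=[C:5](\C)[OH:1]` give `[H]/N=[C:5](\C)[CH:6](C)[CH:2](C)[OH:1]`. In the hydroxy imine, C5 carries the imine nitrogen, a methyl group and the hydroxyl oxygen O1. In the alkene, C2 and C6 are the two doubly bonded carbons, each bearing a methyl group and a hydrogen. Reading from left to right, C5-O1 breaks, O1-C2 forms and C5-C6 forms, while C2-C6 drops to a single bond. The hydroxyl group thus passes as a whole from C5 to C2, and C5 keeps its double bond to nitrogen and its methyl group throughout. The product is an open chain in which C5, C6, C2 and O1 stand in a row.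

The saddle point and the minima on both sides of it were optimised at B3LYP-D3(BJ)/def2-SVP in the gas phase; each other level is a single point on those structures. How high is the barrier of this four-membered exchange, and how does its value differ among the levels applied? As for the convention, barriers are counted from the separated molecules; unless something else is named they are given in electronic energy, in the gas phase, at B3LYP-D3(BJ)/def2-SVP. For this step, with the saddle point and the minima on both sides kept as optimised at B3LYP-D3(BJ)/def2-SVP, the barrier in electronic energy above the separated molecules in the gas phase comes to 59.6 kcal/mol at B3LYP-D3(BJ)/def2-SVP, 66.8 kcal/mol at B3LYP/def2-SVP, 65.3 kcal/mol at M06-2X/def2-TZVP and 62.7 kcal/mol at ωB97M-V/def2-TZVP.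

The shifts against the level of the geometries come next, taken in the order of the levels above. With the dispersion term left out of the name, going from B3LYP-D3(BJ)/def2-SVP to B3LYP/def2-SVP//B3LYP-D3(BJ)/def2-SVP, in electronic energy in the gas phase, raises the barrier, counted from the separated molecules, by 7.2 kcal/mol. For the next level, going from B3LYP-D3(BJ)/def2-SVP to M06-2X/def2-TZVP//B3LYP-D3(BJ)/def2-SVP, in electronic energy in the gas phase, raises the barrier, counted from the separated molecules, by 5.7 kcal/mol. For the remaining level, going from B3LYP-D3(BJ)/def2-SVP to ωB97M-V/def2-TZVP//B3LYP-D3(BJ)/def2-SVP, in electronic energy in the gas phase, raises the barrier, counted from the separated molecules, by 3.1 kcal/mol.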